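Let us start with what is on the board: `CC/[CH:6]=[CH:4]/[CH2:9][S@@:8](C)=[O:3]>>CC[C@@H:6]([CH:4]=[CH2:9])[O:3][S:8]C`. C6 carries the ethyl group and is double-bonded to C4. C9 is a methylene group bonded to C4 and to S8, and S8 carries a methyl group and O3. In the product, O3 is bonded to C6 and to S8, and C4 and C9 make up a terminal alkene.

As drawn, from left to right, this step is a [2,3]-sigmatropic rearrangement of an allylic sulfoxide or selenoxide (the Mislow-Evans type).

The C6-O3 bond forms and the C9-S8 bond breaks. C4-C9 rises to a double bond, C6-C4 drops to a single bond, and S8-O3 drops to a single bond. At the transition state the reacting atoms form a ring of five atoms.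

What should we look for from the structures? The forecaster argued that the sulfur-oxygen link would lose its partly double character at a cost in energy. Trading a weak carbon-sulfur bond for a strong carbon-oxygen bond should offset that only in part. The forecaster reasoned that the sulfoxide side should lie lower overall. Going from a disubstituted to a monosubstituted alkene should add a small penalty, and the forecaster concluded that the step would run uphill. The forecaster thought that a cyclic shift with no charged intermediate should keep the barrier in check. It reasoned that the uphill energy change should add slightly to that barrier.

Now we need an energy scale. The level is ωB97M-V/def2-TZVP//B3LYP-D3(BJ)/def2-SVP in the gas phase, the energies are given in electronic energy and a barrier is counted from the reactant at its lowest located minimum, unless something else is named.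

For the bare electronic energy, the calculation gives a 24.5 kcal/mol barrier in electronic energy above the reactant at its lowest located minimum at ωB97M-V/def2-TZVP//B3LYP-D3(BJ)/def2-SVP in the gas phase. On the height of the saddle point, the blind forecast of 24.0 kcal/mol for the barrier in electronic energy above the reactant at its lowest located minimum at ωB97M-V/def2-TZVP//B3LYP-D3(BJ)/def2-SVP in the gas phase proved 0.5 kcal/mol too low, which counts as a hit.

Now we walk through the kinds of energy. Next on the board is a 23.8 kcal/mol barrier in electronic energy with zero-point energy above the reactant at its lowest located minimum at ωB97M-V/def2-TZVP//B3LYP-D3(BJ)/def2-SVP in the gas phase. The enthalpy of activation is the energy needed to reach the saddle point from the reactant at constant pressure, with the thermal terms of vibration, rotation and translation counted in. Here we write down a 23.4 kcal/mol barrier in enthalpy above the reactant at its lowest located minimum at ωB97M-V/def2-TZVP//B3LYP-D3(BJ)/def2-SVP in the gas phase. Free energy comes out as a 24.7 kcal/mol barrier in free energy (harmonic, 1 atm) above the reactant at its lowest located minimum at ωB97M-V/def2-TZVP//B3LYP-D3(BJ)/def2-SVP in the gas phase. Treating the low modes differently gives a 24.4 kcal/mol barrier in free energy (low modes after Grimme, 1 atm) above the reactant at its lowest located minimum at ωB97M-V/def2-TZVP//B3LYP-D3(BJ)/def2-SVP in the gas phase. The other standard state gives a 24.7 kcal/mol barrier in free energy (harmonic, 1 M) above the reactant at its lowest located minimum at ωB97M-V/def2-TZVP//B3LYP-D3(BJ)/def2-SVP in the gas phase and a 24.4 kcal/mol barrier in free energy (low modes after Grimme, 1 M) above the reactant at its lowest located minimum at ωB97M-V/def2-TZVP//B3LYP-D3(BJ)/def2-SVP in the gas phase.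

From where do we count? So far our zero has been the reactant at its lowest located minimum. The minimum at the reactant end of the path is a starting point of its own, and from there the calculation has a 23.8 kcal/mol barrier in electronic energy above the minimum at the reactant end of the path at ωB97M-V/def2-TZVP//B3LYP-D3(BJ)/def2-SVP in the gas phase.

Where does the step lead? The step ends at a reaction energy of 0.3 kcal/mol in electronic energy between the reactant and the product, each at its lowest located minimum at ωB97M-V/def2-TZVP//B3LYP-D3(BJ)/def2-SVP in the gas phase. The blind forecast of 7.0 kcal/mol for the reaction energy in electronic energy between the reactant and the product, each at its lowest located minimum at ωB97M-V/def2-TZVP//B3LYP-D3(BJ)/def2-SVP in the gas phase proved 6.7 kcal/mol too high. The path itself has a reaction energy of -0.3 kcal/mol in electronic energy between the minima at the two ends of the path at ωB97M-V/def2-TZVP//B3LYP-D3(BJ)/def2-SVP in the gas phase. We also note a reaction energy of -9.9 kcal/mol in electronic energy between the minima at the two ends of the path at B3LYP-D3(BJ)/def2-SVP in the gas phase. By experiment, the equilibrium between an allylic sulfoxide and its sulfenate usually lies on the side of the sulfoxide.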